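What sits on the reacting atoms? The step as drawn is `CCC[C:2]#[N+:9][N-:1][C:4](c1ccccc1)=[O:8]>>CCC[c:2]1[n:9][n:1][c:4](-c2ccccc2)[o:8]1`. The step drawn here, read from left to right, is a ring closure of an N-acyl nitrile imine to a 1,3,4-oxadiazole.

C2 carries a propyl chain as its one substituent and is joined by a triple bond to N9. N9 bears the positive formal charge and is bonded to N1, which bears the negative formal charge. N1 is joined by a single bond to C4. C4 is the carbon of a carbonyl group: it carries a phenyl ring and a double bond to O8. The reacting atoms thus form an open chain that runs C2, N9, N1, C4, O8, with a carbon at one end and an oxygen at the other.

How many molecules take part? A single one: reactant and product hold the same atoms, with nothing added and nothing lost.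

Which atoms become joined? C2 and O8, the two ends of that chain, share no bond in the reactant. C2-O8 forms, and it is the one new bond of the step. No bond breaks; every other change is a change of bond order.

What becomes of the bonds along the chain? C2-N9, a triple bond as drawn, drops to a double bond. N1-C4, a single bond as drawn, rises to a double bond. C4-O8 drops to a single bond.

What is new in the product? It holds a five-membered ring of two carbons, two nitrogens and one oxygen, and it carries no formal charges. The propyl chain and the phenyl ring stand outside this ring, each on its own ring carbon.

Both barriers count from the reactant at its lowest located minimum, at B3LYP-D3(BJ)/def2-SVP in the gas phase, with geometries and harmonic frequencies of that level; in this class one molecule passes through the saddle point. Vibrations keep half a quantum each even at absolute zero: the zero-point energy; its change on the way to the saddle point goes into the barrier. The barrier goes from 7.7 kcal/mol in electronic energy to 7.1 kcal/mol with zero-point energy: by -0.6 kcal/mol. Four in five of 97 counted reactions of the class show a correction from -0.5 kcal/mol to -0.3 kcal/mol, median -0.4 kcal/mol. Among these reactions a correction of -0.4 kcal/mol brought the electronic barrier to the one with zero-point energy, within a margin of 0.1 kcal/mol, in at least four cases in five. Here: 7.3 kcal/mol with the median correction, 7.1 kcal/mol by the calculation: 0.2 kcal/mol apart, outside the margin.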